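Let us stand together at the reactant end of the path, where every bond is as drawn on the left of this scheme: `COC(OC)/[C:4](=[C:5](\C)[CH-:6][N+:10]#[C:1]C)[CH3:8]>>COC(OC)[C:4](/[C:5](C)=[CH:6]\[N:10]=[CH:1]\C)=[CH2:8]`. The step drawn here, read from left to right, is a [1,6] shift of hydrogen from a methyl group, cis to the dipole on the far carbon of the vinyl group, to the nitrile carbon of a C-vinyl nitrile ylide, giving a 2-azatriene.

Now read the left side with me, atom by atom. C4 carries the dimethoxymethyl group and the methyl carbon C8, and a double bond joins C4 to C5. C5 carries a methyl group of its own and is bonded to C6, which has one hydrogen and bears the formal negative charge. Next to it sits N10 with the formal positive charge, triply bonded to C1, and C1 carries one more methyl group. Find H8 as well: you will see it on C8, as one of the three hydrogens of that methyl group.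

Now compare the two sides. As drawn, H8-C8 breaks and H8-C1 forms. Count the chain between those two carbons and you get six atoms: C8, C4, C5, C6, N10, C1. The rest of the chain is redrawn in the same step: C8-C4 rises to a double bond, C4-C5 drops to a single bond, C5-C6 rises to a double bond, and N10-C1 drops from a triple to a double bond. On the right side C8 is a methylene end on C4, C1 bears the former H8 and its methyl group, and the formal charges on C6 and N10 are gone.

We need two conventions for the walk along the path. The setting, unless another is named: electronic energy, B3LYP-D3(BJ)/def2-SVP, the gas phase, with a barrier measured from the minimum at the reactant end of the path. By bond order is meant the Wiberg bond order in the IAO basis, by charge the IAO charge.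

Keep your eye on H8, with C8 on one side of it and C1 on the other. 25% into the stretch of the path in which the bonds change, the electronic energy at B3LYP-D3(BJ)/def2-SVP in the gas phase stands at 6.0 kcal/mol above the minimum at the reactant end of the path; H8-C1 is 1.85 Å long (bond order 0.10), H8-C8 is 1.13 Å long (0.84).

Where does the transition state lie? 54% of the stretch of the path in which the bonds change lies before the transition state. Judged by how far the bond changes have come at the transition state, 41% on average (under 40% early, over 60% late), the transition state is central; the per cent of the stretch says where it lies on the way, which is another measure.

And what do you find at H8 on that saddle point? 54% into the stretch of the path in which the bonds change, the electronic energy at B3LYP-D3(BJ)/def2-SVP in the gas phase stands at 9.4 kcal/mol above the minimum at the reactant end of the path; H8-C1 is 1.44 Å long (bond order 0.37), H8-C8 is 1.29 Å long (0.55).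

How high is the barrier? The climb comes out as a barrier of 9.4 kcal/mol at B3LYP-D3(BJ)/def2-SVP in the gas phase, in electronic energy, above the minimum at the reactant end of the path. Right beside it stands a barrier of 12.9 kcal/mol at ωB97M-V/def2-TZVP//B3LYP-D3(BJ)/def2-SVP in the gas phase, in electronic energy, above the minimum at the reactant end of the path. Along the path the bonds change in one stage.

Now turn to H8-C1 and H8-C8 once more, on the other side of the transition state. 97% into the stretch of the path in which the bonds change, the electronic energy at B3LYP-D3(BJ)/def2-SVP in the gas phase stands at 5.9 kcal/mol below the minimum at the reactant end of the path; H8-C1 is 1.10 Å long (bond order 0.87), H8-C8 is 2.01 Å long (0.04). At 97% of that stretch the path is not yet at its end: the energy there lies 14.5 kcal/mol above the minimum at the product end of the path. The step as drawn comes out with a reaction energy of -20.4 kcal/mol at B3LYP-D3(BJ)/def2-SVP in the gas phase, in electronic energy, between the minima at the two ends of the path.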